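The part that moves in all three molecules is the bond from a nitrogen of a five-membered aromatic ring to a carbon of a six-membered aromatic ring. The step, each time, is the passage of two joined aromatic rings through one plane. Each molecule carries this axis with its own set of neighbours. The coordinates and energies were produced by a neural network potential, OrbMol v2.

The first molecule is `c1(N/C(c2ccccc2)=C2/c3c(cc(C(OC)=O)cc3)NC2=O)c[c:4](C)[c:2](-[n:5]2[cH:6]cc[c:3]2[CH2:7]N2CCN(C)CC2)[n:1]c1`, case A. N5 belongs to a pyrrole ring and C2 to a pyridine ring, and a methylpiperazine ring hangs from the carbon on C3. The far side of the pyridine ring carries an amine nitrogen, which leads to a phenyl-bearing alkene carbon and on to an oxindole with a methyl ester. Around N5-C2 of case A, C6 bears a hydrogen, C3 bears a methylene carbon, N1 is bare and C4 bears a methyl group.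

The second molecule is `C(Nc1ccccc1Cl)(=O)C[S:10][c:8]1[n:16]([c:15]([CH3:12])nn1)-[c:9]1[c:14]2c(cc[cH:13]1)OCCO2`, case B. N16 lies in a triazole ring, and C9 lies in a benzene ring fused to a dioxane ring. From S10 a chain runs through a methylene and a carbonyl to an amide nitrogen on a chlorophenyl ring. Of the four atoms beside the axis of case B, C8 bears a sulfur substituent, C15 bears a methyl group, C13 bears a hydrogen and C14 belongs to a fused ring.

The third molecule is `[cH:17]1ccc[c:19]([c:22]1-[n:21]1[c:24](COc2ccc(cc2)-c2ccccc2)nn[c:23]1[SH:20])C`, case C. N21 again lies in a triazole ring, and C22 lies in a benzene ring. The carbon on C24 leads through an oxygen to a biphenyl group. Of the four atoms beside the axis of case C, C24 bears a methylene carbon, C23 bears a sulfur substituent, C17 bears a hydrogen and C19 bears a methyl group.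

How do the three barriers rank? Counting starts at the starting form, with gas-phase electronic energy.

The computation shows a barrier of 11.0 kcal/mol for case A. One starting conformer of each molecule was followed. Going through the plane brings C3 of case A past N1 and C6 past C4. At the saddle point the twist about N5-C2 of case A comes to 4°; it is about 65° in the first minimum and about 70° in the second minimum. On the edge where C3 of case A faces N1, the closest contact at the transition state is H7···N1 at 2.37 Å. The end minus the start of case A is 0.4 kcal/mol, too little to call one the lower. The potential mimics ωB97M-V/def2-TZVPD.

The second path reaches a saddle point 24.9 kcal/mol above the start for case B. At the transition state C15 of case B faces C13 and C8 faces C14. The twist of one ring against the other of case B reads 4° in the transition structure, against about 70° in the first minimum and about 60° in the second minimum. At the transition state, where C15 of case B meets C13, H12···H13 is down to 1.91 Å. C8-S10 of case B turns as well on the way. The step of case B ends 3.2 kcal/mol above its start. A single saddle point was computed per molecule, and more may exist.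

The third path climbs to a saddle point 30.9 kcal/mol above the start for case C. In the flat form of case C C23 lines up with C17, and C24 with C19. At the saddle point the twist of one ring against the other of case C comes to 6°; it is about 75° in the first minimum and about 80° in the second minimum. Where C23 of case C passes C17, the nearest approach is S20···H17 at 2.16 Å. Counted from the start, the final form of case C is 1.3 kcal/mol higher. From the lowest barrier to the highest the order is case A, case B, case C. Case B and case C share the triazole ring, while case A carries a pyrrole ring and a pyridine ring. These are different molecules, so a gap in barrier need not come from the axis alone.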